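`COc1ccccc1[C:1]1=[CH:5][CH:2]=[CH:6][C@@H:3]1[SiH3:7]>>COc1ccccc1[C:1]1([SiH3:7])[CH:5]=[CH:2][CH:6]=[CH:3]1`

`CO[C:1]1=[CH:5][CH:2]=[CH:6][C@@H:3]1[SiH3:7]>>CO[C:1]1([SiH3:7])[CH:5]=[CH:2][CH:6]=[CH:3]1`

One class holds both reactions shown: taken from left to right as drawn, either one is a [1,5]-sigmatropic shift of a silyl group around a cyclopentadiene ring.

Same in both: a cyclopentadiene ring carrying a silyl group, and one set of bond changes. On the left-hand side of each reaction the silicon, Si7, is bonded to C3, a ring carbon that also bears a hydrogen, and the ring double bonds are C1-C5 and C2-C6. On the right-hand side Si7 is bonded to C1, and the ring double bonds are C5-C2 and C3-C6. Note for later, valid for both members: Si7-C1 forms and Si7-C3 breaks. C3-C6 rises to a double bond, C5-C2 rises to a double bond, C1-C5 drops to a single bond, C2-C6 drops to a single bond.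

The one group that changes is the one on C1: the 2-methoxyphenyl member has a 2-methoxyphenyl group there, the methoxy member a methoxy group. So it stands right on an atom whose bonds change, on both sides. On the left-hand side it is on a double-bonded ring carbon next to C3; on the right-hand side C1 bears it alongside Si7. In the methoxy member, oxygen is the atom bonded to C1. In the 2-methoxyphenyl member a benzene ring carbon is bonded to C1, and the methoxy group is on the adjacent carbon of that benzene ring.

Which member has the lower, that is the more negative, reaction energy is said only for differences above 1.0 kcal/mol; what is compared throughout is the electronic reaction energy in the gas phase; the structures of reactants and products were optimised once, at B3LYP-D3(BJ)/def2-SVP, and both levels use them; both reaction energies are defined alike: the difference between the reactant and the product, each at its lowest located minimum, with the left-hand side subtracted.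

The reaction energies at B3LYP/def2-SVP are 8.2 kcal/mol (the 2-methoxyphenyl member) and 15.9 kcal/mol (the methoxy member); the 2-methoxyphenyl member's reaction energy is the lower of the two, by 7.7 kcal/mol.

At B3LYP-D3(BJ)/def2-SVP the reaction energy of the 2-methoxyphenyl member is 7.3 kcal/mol and that of the methoxy member 14.8 kcal/mol: a difference of 7.5 kcal/mol, and the 2-methoxyphenyl member lies lower.

On paper, the methoxy member's reaction forwards and the 2-methoxyphenyl member's backwards add up to an exchange, whose energy is the methoxy member's reaction energy less the 2-methoxyphenyl member's.

Putting B3LYP-D3(BJ)/def2-SVP in place of B3LYP/def2-SVP shifts the 2-methoxyphenyl member's reaction energy by -0.9 kcal/mol and the methoxy member's by -1.1 kcal/mol; with its sign, the difference is +7.7 kcal/mol before and +7.5 kcal/mol after the change, 0.2 kcal/mol apart.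

For this class the count runs over 132 pairs, which draw on 107 reactions: 0.5 kcal/mol is the median size of a difference's change, 1.1 kcal/mol that of a reaction energy's shift; in eight pairs out of ten the change is 0.9 kcal/mol or less; ranking is possible at B3LYP/def2-SVP for 94 pairs: at B3LYP-D3(BJ)/def2-SVP the ranking comes out the same in 90, opposite in none, too close to call in 4; that count includes this pair.

On a further pair from this class, estimate the difference at B3LYP-D3(BJ)/def2-SVP by the one at B3LYP/def2-SVP; eight times out of ten the two lie within 0.9 kcal/mol; the ranking is kept in 90 of 94 ranked pairs; single reaction energies are shifted at least twice as much, 1.1 kcal/mol against 0.5 kcal/mol in the median; what is measured is the change of level, not the error of either level.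

This pair: a change of 0.2 kcal/mol in the difference, within the 0.9 kcal/mol that covers eight pairs in ten; the 2-methoxyphenyl member stays the lower member, at B3LYP/def2-SVP and at B3LYP-D3(BJ)/def2-SVP.

How often such an estimate holds was counted on some computed cases of the class; for further cases it may hold less often.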